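Exam question: which bonds change in the step `O=[CH:9][NH:8]N[C:5](=O)[OH:3]>>O=[CH:9][OH:3].O=[C:5]1N[NH:8]1`, how high is its barrier, and what margin does it leave for a further step of its class?

On N8 of the reactant `O=[CH:9][NH:8]N[C:5](=O)[OH:3]` sits a formyl group, with C9 as its carbon; the neighbouring nitrogen carries a carboxylic acid group, with C5 as its carbon and O3 as its hydroxyl oxygen. What changes in this step is this: a carbon-nitrogen bond forms, a carbon-oxygen bond forms, a carbon-nitrogen bond breaks and a carbon-oxygen bond breaks; the class of this step holds steps that start from one molecule, taken from two public data sets and computed anew, that share one pattern of such changes with it. The class takes in which changing bonds share an atom and leaves out all else in a structure; in size the members go up to 9 non-hydrogen atoms.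

The reactant is an open chain of two linked nitrogens, each with one hydrogen, and the two carbonyl groups stand at its two ends. C9 bears one hydrogen, a double-bonded oxygen and N8. C5 bears a double-bonded oxygen, O3 and the unlabelled nitrogen. O3 bears one hydrogen and C5. Two bonds break, N8-C9 and C5-O3, and two bonds form, C9-O3 and N8-C5. At the saddle point N8, C9, O3 and C5 make a ring of four atoms. The products are two molecules. The new C9-O3 bond belongs to `O=[CH:9][OH:3]`, formic acid, in which C9 bears a double-bonded oxygen, a hydrogen and O3. The new N8-C5 bond closes a three-membered ring in `O=[C:5]1N[NH:8]1`, made of C5, N8 and the unlabelled nitrogen, and C5 there bears its double-bonded oxygen and the two nitrogens.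

In this class one molecule passes through the saddle point; level, geometries and harmonic frequencies: B3LYP-D3(BJ)/def2-SVP; an ideal gas, 298.15 K, 1 atm; barriers count from the minimum at the reactant end of the path. To reach a free energy of activation the electronic barrier is corrected for zero-point energy, for thermal enthalpy and, through minus the temperature times its change, for entropy. A correction of -1.4 kcal/mol leads from this step's barrier of 93.4 kcal/mol in electronic energy to 92.0 kcal/mol in free energy. -4.1 kcal/mol is the median correction over 104 of the class's steps, and -5.5 kcal/mol to -2.4 kcal/mol holds four in five of them; the step told here lies over that range. The rule to carry over: electronic barrier less 4.1 kcal/mol gives the barrier in free energy, within 1.7 kcal/mol for at least four in five counted steps. For this step the median correction gives 89.3 kcal/mol, the computed barrier 92.0 kcal/mol: a gap of 2.7 kcal/mol, outside the margin.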